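One bond has to be made and two broken in `C[C:5](=[O:7])[O:9][C@@H:8](c1cccc(Cl)c1)[CH3:6]>>C[C:5]([OH:7])=[O:9].Clc1cccc([CH:8]=[CH2:6])c1`: H6-O7 forms, while H6-C6 and C8-O9 break. As drawn, from left to right, this step is an ester pyrolysis (syn elimination of an acid from a carboxylic or carbonic ester).

The ester on the left, `C[C:5](=[O:7])[O:9][C@H:8]([CH3:6])c1cccc(Cl)c1`, is an acetate, and the two molecules on the right are acetic acid, `C[C:5](=[O:9])[OH:7]`, and a chlorine-bearing styrene, `[CH2:6]=[CH:8]c1cccc(Cl)c1`. Three drawn bonds change their order as well: C6-C8 rises to a double bond, O9-C5 rises to a double bond, and C5-O7 drops to a single bond.

Consider the reacting atoms one at a time. C5 is the carbonyl carbon of the ester. It carries a methyl group, which passes unchanged into the acid, and it is bonded to two oxygens, O7 by a double bond and O9 by a single bond. O9 links C5 to C8. C8 is the stereocentre of the ester, and it bears one hydrogen, O9, the carbon C6 and a phenyl ring. That ring carries a chlorine in the meta position relative to C8. C6 is a methyl carbon with three hydrogens and no other substituent; H6 is the hydrogen that travels, and the other two stay on C6.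

The drawn products show where each atom ends. O7 starts as the carbonyl oxygen and ends as the hydroxyl oxygen of the acid, bearing the former H6, whereas O9 starts as the oxygen that bridges C5 and C8 and ends as the carbonyl oxygen. In the styrene, C8 bears one hydrogen, the ring and its double bond to C6, and the stereocentre is gone. C6 ends as the methylene end of the vinyl group. The phenyl ring and its chlorine are substituents on C8, and none of their bonds stands among those that change.

At the saddle point the reacting atoms form a ring of six atoms: H6, O7, C5, O9, C8 and C6. The drawn structures leave one question open, and a path followed from the saddle point down to both ends can answer it: how far have these bonds come at that point?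

At B3LYP-D3(BJ)/def2-SVP in the gas phase: electronic energies, counted from the minimum at the reactant end of the path; a bond's progress is the share made of its change in Wiberg bond order between the path's two ends. The step has a barrier of 41.2 kcal/mol and a reaction energy of +8.6 kcal/mol. The saddle point has H6-O7 at 1.38 Å (bond order 0.31), H6-C6 at 1.27 Å (bond order 0.53) and C8-O9 at 2.13 Å (bond order 0.28). At the saddle point the three forming and breaking bonds have come 51% of their way on the mean; its class, 68 steps computed alike, has a median of 53%, with eight of ten from 50% to 55%: this step lies at the lower edge of that span, within a point of its end. These steps split at their median reaction energy, +9.2 kcal/mol: the less uphill half has its saddle points at a median of 52%, the other half at 54%: 2 points apart, the less uphill half the less far along, but step by step the tie is weak (a correlation of +0.36 between reaction energy and progress; under +0.50): in this class the two halves do not part clearly; this step is of the less uphill half. Its class beside two others computed alike, in the order of their median reaction energies; each gives that median and the median of how far the bonds have come at the saddle points: a [4+2] cycloaddition of an alpha-oxoketene with an alkyne to a 4H-pyran-4-one, 102 steps: -58.8 kcal/mol, 24%; a 1,3-dipolar cycloaddition of a nitrone to an imine, 39 steps: -12.6 kcal/mol, 44%; this step's class, 68 steps: +9.2 kcal/mol, 53%. Within 3 points of the median of this step's class: there lie eight of ten or more of its steps, and so much a next step of the class has to allow for.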